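The aryl ether stays the same on both sides of this step: a benzene ring fused to a seven-membered ring that holds a secondary amine, joined through oxygen to the chain at the metal. You asked where the hydrogen on cobalt ends up, and the answer starts from the drawing.

`[CoH:1]<-1(<-[P:3](c2ccccc2)(c2ccccc2)c2ccccc2)(<-[CH:2](=[CH2:6]1)COc1cc2c(cc1)CCNCC2)(<-[C-:4]#[O+])<-[C-]#[O+]>>[Co:1](<-[P:3](c1ccccc1)(c1ccccc1)c1ccccc1)([CH2:6][CH2:2]COc1ccc2c(CCNCC2)c1)(<-[C-]#[O+])<-[C-:4]#[O+]`

The step is a hydride shift from cobalt to the inner carbon of a bound alkene. At the start Co1 bears triphenylphosphine and two carbon monoxide ligands. On the left, Co1 carries H1 directly and holds the alkene side-on through C2 and C6, which makes the organic partner an allyl aryl ether. C2 bears the ether tail, C6 is the terminal carbon of the alkene, P3 is the phosphorus, and C4 belongs to one carbonyl. On the other side of the step, C6 is bonded to Co1 and starts a propyl chain that ends at the ether oxygen. C2-H1 forms, and Co1-H1 and Co1-C2 pass into an agostic contact.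

Behind both energies and geometries stands OrbMol v2, a neural network potential; OrbMol v2 aims to copy ωB97M-V/def2-TZVPD, and a small network taught at that level on like steps corrected both geometries and energies.

The drawing leaves several matters open, and each one has an answer. How does the alkene lie before anything moves? At the start the alkene is already lined up with the bond from Co1 to H1. Where does the phosphine stand? At the start P3 stands opposite H1 on Co1, and at the end it still stands opposite H1. Does the metal let go of the hydrogen and the inner carbon altogether? The drawing leaves it out, but at the end H1 and C2 are still held by Co1, an agostic contact. Which spin state applies? All three points were treated as singlets.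

Now read the shape, beginning with the atom in motion. Co1-H1 is 1.47 Å at the start, 1.49 Å in the transition structure and 1.63 Å at the end. C2-H1 is 1.62 Å at the saddle and 1.22 Å at the end. Turn next to the carbon framework. Co1-C2 stands at 2.13 Å in the transition structure, against 2.20 Å at the start and 2.15 Å at the end, and C2-C6 comes to 1.40 Å at the transition state, against 1.36 Å at the start and 1.48 Å at the end. Co1-C6 passes from 2.07 Å at the saddle point to 1.97 Å at the end, while the angle C6-Co1-H1 measures 88° in the transition state. Last come the ligands that only look on. Co1-P3 is 2.20 Å at the start, 2.17 Å at the transition state and 2.13 Å at the end, and Co1-C4 moves from 1.76 Å at the start to 1.79 Å in the transition structure and to 1.82 Å at the end.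

How much does the step cost?

The measure is gas-phase electronic energy, from the starting minimum.

The step crosses a 3.0 kcal/mol barrier.

A single initial conformer stands behind the barrier.

End minus start is -0.6 kcal/mol, too little to call one the lower. How much weight can these energies carry? In one direction, forward or back, the barrier is near the error of the method. Zero-point energy is not part of the electronic energies, and a hydrogen moves in this step. And what lies beyond this one path? Forms with the ligands rearranged were not computed, and no other reactive group of the molecule was tried. Which carbon ends on cobalt was set by the drawing and not found by the calculation.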